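What do the drawn structures tell before any energy is asked for? The diene `[CH2:5]=[CH:8][C:9](=[CH2:7])[Si](C)(C)C` carries a trimethylsilyl group on C9, the inner carbon joined to the methylene ends C7 and, through C8, C5. In `[CH2:1]=[CH:3][N+](=O)[O-]` the nitro group sits on C3, next to the methylene carbon C1. C5-C1 forms and C7-C3 forms, so a six-membered ring closes, as drawn in `C[Si](C)(C)[C:9]1=[CH:8][CH2:5][CH2:1][C@@H:3]([N+](=O)[O-])[CH2:7]1`. C8-C9 rises to a double bond, while C5-C8, C7-C9 and C1-C3 drop to single bonds. The reacting atoms form a ring of six atoms at the endo transition state.

How high should the climb be? The forecaster reasoned that the nitro group makes its alkene a willing partner for the diene, and that the silyl group should help slightly. It therefore expected a climb below that of an unsubstituted pair of the same kind. The forecaster thought that exchanging two pi bonds for two sigma bonds in an unstrained ring should release much energy, and that the substituents would change that release hardly at all.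

An energy means nothing until its convention is fixed: the level is ωB97M-V/def2-TZVP//B3LYP-D3(BJ)/def2-SVP in the gas phase and the energies are given in electronic energy, unless something else is named; a barrier is counted from the separated molecules. For this saddle point the calculation finds a barrier in electronic energy above the separated molecules at ωB97M-V/def2-TZVP//B3LYP-D3(BJ)/def2-SVP in the gas phase that comes to 11.7 kcal/mol. On the height of the climb, the blind forecast of 14.0 kcal/mol for the barrier in electronic energy above the separated molecules at ωB97M-V/def2-TZVP//B3LYP-D3(BJ)/def2-SVP in the gas phase lies 2.3 kcal/mol over the calculated value. The product side is reached with a reaction energy in electronic energy between the separate, relaxed molecules of the two sides at ωB97M-V/def2-TZVP//B3LYP-D3(BJ)/def2-SVP in the gas phase that comes to -53.2 kcal/mol. The blind forecast of -40.0 kcal/mol for the reaction energy in electronic energy between the separate, relaxed molecules of the two sides at ωB97M-V/def2-TZVP//B3LYP-D3(BJ)/def2-SVP in the gas phase lies 13.2 kcal/mol over the calculated value.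

Which number is meant when the kind of energy is changed? With vibrations counted at their lowest level, going from electronic energy to electronic energy with zero-point energy at B3LYP-D3(BJ)/def2-SVP in the gas phase raises the barrier, counted from the separated molecules, by 2.1 kcal/mol. Next comes a barrier in enthalpy above the separated molecules at ωB97M-V/def2-TZVP//B3LYP-D3(BJ)/def2-SVP in the gas phase that comes to 12.9 kcal/mol. The following kind is a barrier in free energy (harmonic, 1 atm) above the separated molecules at ωB97M-V/def2-TZVP//B3LYP-D3(BJ)/def2-SVP in the gas phase that comes to 27.8 kcal/mol. What of the softest vibrations? In the treatment after Grimme, each vibration's entropy is placed between that of a harmonic oscillator and that of a free rotor, closer to the rotor the softer the vibration, while zero-point energy and enthalpy stay harmonic. That treatment yields a barrier in free energy (low modes after Grimme, 1 atm) above the separated molecules at ωB97M-V/def2-TZVP//B3LYP-D3(BJ)/def2-SVP in the gas phase that comes to 28.2 kcal/mol. What does the other standard state give? It leads to a barrier in free energy (harmonic, 1 M) above the separated molecules at ωB97M-V/def2-TZVP//B3LYP-D3(BJ)/def2-SVP in the gas phase that comes to 25.9 kcal/mol.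

And what do other levels make of the same saddle point? Side by side, on the geometries optimised at B3LYP-D3(BJ)/def2-SVP, the saddle point's and those of the minima on both sides, the barrier in electronic energy above the separated molecules in the gas phase comes to 2.7 kcal/mol at B3LYP-D3(BJ)/def2-SVP, 10.5 kcal/mol at M06-2X/def2-TZVP, 1.5 kcal/mol at PBE0-D3(BJ)/def2-SVP, 7.8 kcal/mol at ωB97X-D/def2-SVP and 11.7 kcal/mol at ωB97M-V/def2-TZVP.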